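`CCC(=O)c1cc[c:6]([O:1]/[C:7](C(F)(F)F)=[N:5]/C)cc1`

Notes to self, straight off the drawing, starting with the groups at the reacting atoms. C6 is a carbon of a benzene ring and carries O1, and the ring carbon para to C6 carries a propanoyl group, a ketone with an ethyl arm. O1 links C6 to C7. C7 carries a trifluoromethyl group and stands in a double bond to N5, and N5 carries a methyl group. The step as drawn is `CCC(=O)c1cc[c:6]([O:1]/[C:7](C(F)(F)F)=[N:5]/C)cc1>>CCC(=O)c1cc[c:6]([N:5](C)[C:7](C(F)(F)F)=[O:1])cc1`. As drawn, from left to right, this step is a Chapman rearrangement.

On the left stands a neutral aryl imidate, `CCC(=O)c1cc[c:6]([O:1]/[C:7](=[N:5]/C)C(F)(F)F)cc1`, with one carbonyl group, the ketone. On the right stands a neutral trifluoroacetamide, `CCC(=O)c1cc[c:6]([N:5](C)[C:7](=[O:1])C(F)(F)F)cc1`, with two carbonyl groups, the ketone and the amide. The two molecules are isomers: each atom on the left is there on the right, and only the links between the four reacting atoms differ. C6-N5 is the new bond. C6-O1 is lost, and C6 passes from O1 to N5. O1-C7 rises to a double bond, which makes it the amide carbonyl. C7-N5 drops to a single bond. O1 ends up with C7 as its one neighbour, and N5 ends up with three: C6, C7 and the methyl carbon.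

One set of geometries, optimised at B3LYP-D3(BJ)/def2-SVP, serves both levels; all energies are electronic energies in the gas phase; a reaction energy is the difference between the reactant and the product, each at its lowest located minimum. This step's reaction energy is -20.7 kcal/mol at B3LYP-D3(BJ)/def2-SVP and -20.1 kcal/mol at B3LYP-D3(BJ)/def2-TZVP; that is a shift of +0.6 kcal/mol. Within the class, over 151 counted steps, shifts run from +0.2 kcal/mol to +1.6 kcal/mol in eight cases of ten, with a median of +1.0 kcal/mol; this step is among those counted and lies inside that span. With a further step of this class in hand, the class's rule gives its reaction energy at B3LYP-D3(BJ)/def2-TZVP as the one at B3LYP-D3(BJ)/def2-SVP plus 1.0 kcal/mol, usually to within 0.8 kcal/mol (how far the span above reaches from its median); that margin is on the change of level alone. Worked on this step, -20.7 kcal/mol plus 1.0 kcal/mol makes -19.7 kcal/mol, against -20.1 kcal/mol at B3LYP-D3(BJ)/def2-TZVP, 0.4 kcal/mol away, inside the margin.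

How often such an estimate holds was counted on some computed cases of the class; for further cases it may hold less often.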